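In `C[C:7](C)([OH:8])[C:9](C)(C)[C:6](=O)O` the two central carbons are neighbours and each carries two methyl groups. C7 also carries the hydroxyl oxygen O8. C9 also carries the carboxyl carbon C6, which has a carbonyl oxygen and a hydroxyl group of its own. The labelled reaction is `C[C:7](C)([OH:8])[C:9](C)(C)[C:6](=O)O>>C[C:7](C)=[C:9](C)C.O=[C:6](O)[OH:8]`.

Which bonds must change can be read from the two sides. The bond C6-O8 forms. The bond C9-C6 breaks, and the bond C7-O8 breaks. The bond C7-C9 rises to a double bond. The products are the alkene `C[C:7](C)=[C:9](C)C` and `O=[C:6](O)[OH:8]`. At the transition state the reacting atoms C7, O8, C6 and C9 form a ring of four atoms.

What would one expect from these structures alone? The forecaster reasoned that a change of bonds within four centres should be costly. It reasoned that two features should bring the cost down again. The carboxyl carbon could take up O8 while its carbonyl group accepts negative charge, and the two methyl groups on C7 should support a positive charge there once O8 departs. The forecaster concluded that O8 would add to C6 and let go of C7 before the carbon-carbon bond to the carboxyl group gives way. The forecaster pictured a path that would run in two stages through its single saddle. The forecaster judged that the products should gain little over the acid, so that the transition state would be late.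

Now the path itself, followed from the reactant end. Two conventions come in here: energies are given in electronic energy at B3LYP-D3(BJ)/def2-SVP in the gas phase, unless something else is named, and a barrier is counted from the minimum at the reactant end of the path, and the bond orders are of Wiberg's kind, in the IAO basis.

Where do the four ring atoms stand at the start of the stretch? The thing to look at is the distance from O8 to the carboxyl carbon, set beside the two bonds that are to break. In the calculation, 1% into the stretch of the path in which the bonds change, the electronic energy at B3LYP-D3(BJ)/def2-SVP in the gas phase stands at 15.5 kcal/mol above the minimum at the reactant end of the path; C6-O8 is 2.15 Å long (bond order 0.08), C9-C6 is 1.54 Å long (0.91), C7-O8 is 1.46 Å long (0.91).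

Where does the top of the path lie? On that count, the transition state lies at 56% of the stretch of the path in which the bonds change. As to its position, the blind forecast that the transition state would be late does not hold: judged by how far the bond changes have come, the transition state is central.

How high is it? The path's own top corresponds to a barrier in electronic energy above the minimum at the reactant end of the path at B3LYP-D3(BJ)/def2-SVP in the gas phase that comes to 62.4 kcal/mol. A single-point energy on the same geometries yields a barrier in electronic energy above the minimum at the reactant end of the path at ωB97M-V/def2-TZVP//B3LYP-D3(BJ)/def2-SVP in the gas phase that comes to 64.9 kcal/mol. On the height, the blind forecast of 52.0 kcal/mol for the barrier in electronic energy above the minimum at the reactant end of the path at B3LYP-D3(BJ)/def2-SVP in the gas phase came out 10.4 kcal/mol too low.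

Do the bonds change together or one after the other? For the two bonds at oxygen, along the path C6-O8 and C7-O8 change together. The carbon-carbon bond is the next to ask about. C7-O8 is half changed at 45% of the stretch of the path in which the bonds change, and C9-C6 is half changed at 65% of that stretch. Concerning the sequence, the blind forecast that C7-O8 would change before C9-C6 along the path holds: along the path C9-C6 lags behind C7-O8.

Does this sequence split the path? The forecast that the path would run in two stages does not hold: the path runs in one stage.

What remains to be done beyond the top? The bond to watch is the one between C9 and the carboxyl carbon, next to the two bonds at O8. On the way to the products, 75% into the stretch of the path in which the bonds change, the electronic energy at B3LYP-D3(BJ)/def2-SVP in the gas phase stands at 52.6 kcal/mol above the minimum at the reactant end of the path; C6-O8 is 1.42 Å long (bond order 0.88), C9-C6 is 2.00 Å long (0.30), C7-O8 is 2.26 Å long (0.05).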